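`CC(=O)c1cccc(-[n:2]2[n:7][n:6][c:4](C)[n:1]2)c1`

Two bonds have to go, both in the ring: C4-N6 breaks and N2-N7 breaks. Two others gain bond order: C4-N1 ends up as the triple bond between carbon and nitrogen in the organic product, and N7-N6 ends up as the triple bond of dinitrogen. No bond forms between atoms that start out unconnected. The whole reaction, labels included, for later reference: `CC(=O)c1cccc(-[n:2]2[n:7][n:6][c:4](C)[n:1]2)c1>>CC(=O)c1cccc([N-:2][N+:1]#[C:4]C)c1.[N:7]#[N:6]`.

The starting material is `CC(=O)c1cccc(-[n:2]2[n:7][n:6][c:4](C)[n:1]2)c1`, a tetrazole: a five-membered ring with four nitrogens and one carbon. Walking round it from the atom that bears the benzene ring gives N2, N7, N6, C4, N1, and then back to N2. Only two ring atoms carry substituents. N2 carries the benzene ring, and C4 carries a methyl group. N1, N6 and N7 carry nothing. On the benzene ring, an acetyl group stands meta to the carbon attached to N2. There is one molecule on the left of the arrow and no partner, and every atom of it reappears in one of the two products.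

Those products are easy to read off. N7 and N6 leave as dinitrogen, `N#N`, with no substituent on either atom. What remains is the open chain C4, N1, N2 in `C[C:4]#[N+:1][N-:2]c1cccc(C(C)=O)c1`, a nitrile imine, drawn with a positive charge on N1 and a negative charge on N2. The five-membered ring is gone, and N1 stays joined to both C4 and N2. The methyl group stays on C4, at the carbon end of the chain. The benzene ring stays on N2, at the nitrogen end, and the acetyl group is still meta on that ring.

This reaction's class has a card, which rests on 39 reactions of our own computing; each is, as drawn, a loss of dinitrogen from a 2,5-disubstituted tetrazole to a nitrile imine, and has a path that joins its two ends; all of them have an acceptor group, an alkyl group or a substituted alkyl group as their varied group. At ωB97M-V/def2-TZVP//B3LYP-D3(BJ)/def2-SVP in the gas phase, all energies are electronic; a barrier counts from the minimum at the reactant end of the path. Eight of ten barriers of the card lie between 45.7 kcal/mol and 52.9 kcal/mol; the median is 51.5 kcal/mol. How far such an estimate carries, the members show: left out in turn and given the median of the others, they are missed by 2.3 kcal/mol on the mean; for 79% of them the estimate lies within two kcal/mol. The card's estimate for this reaction, made without it, comes to 51.5 kcal/mol. The calculation gives a barrier of 45.6 kcal/mol. Against the card's middle eight tenths this barrier lies at the span's lower edge. The estimate came out 5.9 kcal/mol too high, a miss larger than the card's mean error of 2.3 kcal/mol. At the saddle point, for C4-N6 the card's middle eight tenths run from 1.78 Å to 1.83 Å, the card's estimate is 1.81 Å, the calculated length 1.77 Å; for N2-N7 the card's middle eight tenths run from 2.13 Å to 2.26 Å, the card's estimate is 2.16 Å, the calculated length 2.19 Å. As judged by how far its bonds have changed, the saddle point is late.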